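Which bonds change when this ylide meets this alkyne, and how high is the barrier of the step?

Look at what stands on and next to the reacting atoms in `C/[N+:3]([CH2-:5])=[CH:9]\C#N.CC(=O)[C:2]#[CH:8]>>CC(=O)[C:2]1=[CH:8][C@H:9](C#N)[N:3](C)[CH2:5]1`. As drawn, from left to right, this step is a 1,3-dipolar cycloaddition of an azomethine ylide to an alkyne.

The ylide is `C/[N+:3]([CH2-:5])=[CH:9]\C#N`. Its three reacting atoms run in a chain: C5, N3, C9. C5 is a methylene end and carries the formal negative charge. N3 carries the formal positive charge and a methyl group, and a double bond joins it to C9. C9 bears one hydrogen and a cyano group, so the two ends of the chain carry different groups.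

The alkyne is `CC(=O)[C:2]#[CH:8]`. C8 is its terminal carbon and bears a hydrogen. C2 bears an acetyl group, bonded through the carbonyl carbon.

Each end of the ylide chain meets one alkyne carbon. C9-C8 forms, joining the cyano-bearing end to the carbon with the hydrogen. C5-C2 forms, joining the methylene end to the carbon with the acetyl group. Two bonds form in this step, and none breaks. C8-C2 drops to a double bond.

The product holds a five-membered ring with one nitrogen in it, and it carries no formal charges. C9 now bears its hydrogen, the cyano group, N3 and C8 on four single bonds, and it is drawn as a stereocentre. C5 has its two hydrogens and stands between N3 and C2. N3, with its methyl group, has three single bonds. C2 has the acetyl group and C8 its hydrogen, at the two ends of the ring's double bond.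

The geometries come from B3LYP-D3(BJ)/def2-SVP; the barriers, electronic energies in the gas phase, count from the complex of the two partners. From the separated molecules this step's barrier at B3LYP-D3(BJ)/def2-SVP reads -5.8 kcal/mol: the minus sign means that the saddle point lies below them; they first bind to a complex 9.9 kcal/mol below them, and from that complex the barriers here are counted. The depth of the complex is no sharp number here: in a double-zeta basis close partners borrow each other's basis functions, and that lowers both the complex and the transition state by a few kcal/mol against the separated molecules. From B3LYP-D3(BJ)/def2-SVP to ωB97M-V/def2-TZVP this step's barrier goes from 4.1 kcal/mol to 4.5 kcal/mol: by +0.4 kcal/mol. In its class, 137 steps computed alike, the same change comes to +1.1 kcal/mol in the median and to between 0.0 kcal/mol and +1.7 kcal/mol in eight of ten: this step lies inside that span. What to allow for on a next step of this class computed alike: 1.1 kcal/mol around the barrier at B3LYP-D3(BJ)/def2-SVP with the class's median added, as in eight of ten or more of these steps. For this step the sum is 5.2 kcal/mol and the barrier at ωB97M-V/def2-TZVP 4.5 kcal/mol: 0.7 kcal/mol apart, within the allowance; taken as it is, the barrier at B3LYP-D3(BJ)/def2-SVP misses that at ωB97M-V/def2-TZVP by 0.4 kcal/mol; this step is one of the 137 steps counted.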